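In the reactant `CN(O)[C:3]12O[CH:8]1[CH:6]=[N:2]2` two small rings share one edge. C3, C8 and an oxygen atom make up a three-membered ring; C3, C8, C6 and N2 make up a four-membered ring that holds a double bond drawn between C6 and N2. C3 carries, outside both rings, a nitrogen atom that bears a methyl group and a hydroxy group. C8 and C6 each carry one hydrogen atom. The product `CN(O)[c:3]1o[cH:8][cH:6][n:2]1` is a single five-membered ring made of the same five ring atoms, with the exocyclic group still on C3. Only one bond has to go: C3-C8 breaks. No new bond is needed, and the oxygen atom and N2 stay attached to C3 throughout.

What would one anticipate from these drawings alone? The forecaster reasoned that a bond shared by two small rings should be weak. It reasoned that the lone pairs on the ring oxygen and on N2 could feed into the breaking bond, and that the neighbouring double bond would let the two carbon ends conjugate at once. The forecaster thought that the exocyclic amino group would support C3 as the bond stretches. The barrier was therefore expected to be low for a ring opening of this type. The forecaster judged that the opening would release a great deal of energy, so that the transition state should come early. It pictured one continuous bond breaking, and an intermediate was expected nowhere along the way.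

Following the path calls for two conventions. On the energies, the level is B3LYP-D3(BJ)/def2-SVP in the gas phase and the energies are given in electronic energy, unless something else is named; a barrier is counted from the minimum at the reactant end of the path. On the bonds, by bond order is meant the Wiberg bond order in the IAO basis.

The quantity to watch is the shared edge of the two rings. Starting from the reactant end, 24% into the stretch of the path in which the bonds change, the electronic energy at B3LYP-D3(BJ)/def2-SVP in the gas phase stands at 6.7 kcal/mol above the minimum at the reactant end of the path; C3-C8 is 1.56 Å long (bond order 0.78). The next thing to locate is the top of the profile, and the transition state lies at 57% of the stretch of the path in which the bonds change. With regard to this position, the blind forecast that the transition state would be early does not hold: judged by how far the bond changes have come, the transition state is central. The calculation places there a 10.8 kcal/mol barrier in electronic energy above the minimum at the reactant end of the path at B3LYP-D3(BJ)/def2-SVP in the gas phase. A single-point evaluation on the same geometries yields a 14.3 kcal/mol barrier in electronic energy above the minimum at the reactant end of the path at ωB97M-V/def2-TZVP//B3LYP-D3(BJ)/def2-SVP in the gas phase. On the height of the climb, the blind forecast of 17.0 kcal/mol for the barrier in electronic energy above the minimum at the reactant end of the path at B3LYP-D3(BJ)/def2-SVP in the gas phase was 6.2 kcal/mol too high.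

What remains is the far side of the saddle point, where the shared edge is again the thing to inspect. At the end of the stretch, 100% into the stretch of the path in which the bonds change, the electronic energy at B3LYP-D3(BJ)/def2-SVP in the gas phase stands at 1.8 kcal/mol below the minimum at the reactant end of the path; C3-C8 is 1.87 Å long (bond order 0.11). The blind forecast that the path would run in one stage holds: along the path the bonds change in one stage.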